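`Clc1ccccc1[C:3]1=[CH:6][C:7](=[O:4])[C:9](=[O:5])[O:10]1>>Clc1ccccc1[C:3]([CH:6]=[C:7]=[O:4])=[O:10].[C-:9]#[O+:5]`

`FC(F)[C:3]1=[CH:6][C:7](=[O:4])[C:9](=[O:5])[O:10]1>>FC(F)[C:3]([CH:6]=[C:7]=[O:4])=[O:10].[C-:9]#[O+:5]`

Read from left to right, both reactions drawn here are of one class: each is a loss of carbon monoxide from a furan-2,3-dione to an alpha-oxoketene.

Both the 2-chlorophenyl member and the difluoromethyl member begin from the same core and open it in the same way. Each reactant is a five-membered ring of four carbon atoms and one oxygen atom, with one carbon-carbon double bond and two adjacent carbonyl groups. Going round the ring, O10 joins C3, C3 is double-bonded to C6, C6 joins C7, which carries O4, C7 joins C9, which carries O5, and C9 closes the ring at O10. Two bonds break, O10-C9 and C9-C7, and none forms between atoms that were apart. In the departing fragment, C9-O5 rises to a triple bond; in the remaining fragment, O10-C3 rises to a double bond, C6-C3 drops to a single bond, and C7-C6 rises to a double bond.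

The one group that is changed stands on C3: a benzene ring with chlorine on the carbon next to its point of attachment in the 2-chlorophenyl member, and a carbon bearing two fluorine atoms and one hydrogen atom in the difluoromethyl member. C3 is itself neither end of a breaking bond; it is the neighbour of O10, which is. The products are carbon monoxide, made up of C9 and O5, and an open chain in which C3 is a ketone carbon bearing the group, and C6, C7 and O4 form the ketene unit.

The geometries come from B3LYP-D3(BJ)/def2-SVP for both levels; for either member a barrier is the height above the reactant at its lowest located minimum; at 1.0 kcal/mol or less a gap counts as too close to call; the numbers compared are electronic energies in the gas phase.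

At B3LYP-D3(BJ)/def2-SVP, the 2-chlorophenyl member has a barrier of 29.3 kcal/mol and the difluoromethyl member one of 23.9 kcal/mol, a gap of 5.4 kcal/mol with the difluoromethyl member as the lower.

The barriers at B3LYP-D3(BJ)/def2-TZVP are 25.6 kcal/mol for the 2-chlorophenyl member and 20.4 kcal/mol for the difluoromethyl member; between the two lies a gap of 5.2 kcal/mol, the difluoromethyl member being the lower.

The change from B3LYP-D3(BJ)/def2-SVP to B3LYP-D3(BJ)/def2-TZVP moves the 2-chlorophenyl member's barrier by -3.7 kcal/mol and the difluoromethyl member's by -3.5 kcal/mol: the gap (the difluoromethyl member's barrier less the 2-chlorophenyl member's) goes from -5.4 kcal/mol to -5.2 kcal/mol and so moves by 0.2 kcal/mol.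

Taking the counted pairs of the class together, 391 pairs of 284 reactions, barriers move by 3.5 kcal/mol in the median, gaps by 0.2 kcal/mol, each taken without its sign; in eight of ten pairs the gap moves by 0.7 kcal/mol at most; the order that is called at B3LYP-D3(BJ)/def2-SVP, in 226 pairs, stands at B3LYP-D3(BJ)/def2-TZVP in 209, is turned round in none and is too close to call in 17; this pair is among those counted.

With a further pair of the class in view, the gap at B3LYP-D3(BJ)/def2-SVP carries over to B3LYP-D3(BJ)/def2-TZVP as it is, within 0.7 kcal/mol in eight cases of ten; against a gap's 0.2 kcal/mol, a barrier's own median move is 3.5 kcal/mol: twice as much or more; none of these numbers says how accurate either level is.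

This pair's gap moves by 0.2 kcal/mol, within the allowance of 0.7 kcal/mol; the difluoromethyl member has the lower barrier at B3LYP-D3(BJ)/def2-SVP and at B3LYP-D3(BJ)/def2-TZVP alike: the order holds.

How often such an estimate holds was counted on some computed cases of the class; for further cases it may hold less often.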